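What did the forecaster have? It had the structures, the bonds that change, the level and the medium. It lacked every number of the calculation. I begin with the same view. Here is the reaction: `C(=O)(/C(=C\c1cnn(c(=O)c1)Cc1ccccc1)[C@]([NH2+:1]CCC)([O-:4])OC)O.c1ccc[c:2]([nH:7]1)=[O:10]>>c1c(/C=C(\C(O)=O)[C@@]([NH:1]CCC)(OC)[OH:4])cnn(Cc2ccccc2)c1=O.[OH:10][c:2]1[n:7]cccc1`

In kind, the step is a proton relay via 2-pyridone which converts a zwitterionic tetrahedral adduct into the neutral one.

I read the labels. N1 carries the positive charge and H1. O4 carries the negative charge. Both sit on one tetrahedral carbon. In the pyridone, N7 carries H7 and C2 carries O10. Two bonds form, O4-H7 and H1-O10. Two break, N1-H1 and N7-H7.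

I follow the forecaster now. It reasoned that charges this close have nothing to stabilise them in the gas phase. It judged the alkoxide extremely basic and the ammonium acidic. The forecaster expected that neutralising the charges would release a great deal of energy, even after paying to move the pyridone to its hydroxy tautomer. The reactant well should be shallow. The forecaster concluded with one figure for the barrier.

The forecaster pictured O4 pulling H7 first. It reasoned that the ring would then become pyridonate-like, with O10 a much better base. H1 should then follow. The highest point should come with H1 only partly moved. The forecaster expected N1-H1 to be moderately stretched. H1-O10 should be clearly longer than a finished bond. The forecaster reasoned that a strong downhill drive should make the transition state early, so H1 should stay nearer N1 than O10. It concluded with one length each for N1-H1 and H1-O10.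

I turn to the calculation. A neural network potential named OrbMol v2 produced coordinates and energies. I fix the setting: gas-phase electronic energy is meant, measured from the starting minimum; at the start of the path the molecules form one complex.

How high does the barrier lie? The climb comes out as a 4.1 kcal/mol barrier. The blind forecast of 2.5 kcal/mol for the barrier ended up 1.6 kcal/mol too low. For the whole step I write down a -3.1 kcal/mol reaction energy, between the path's two minima, with the products still together as one complex. At this level, and between those minima, the step releases less energy than the forecaster expected. Just one starting arrangement and conformer of the partners was followed.

Next I take the bonds to H7. The reactant has N7-H7 at 1.05 Å at the reactant end of the path. The transition state has an N7-H7 distance of 1.35 Å at the saddle. Beside it stands O4-H7 measuring 1.15 Å in the transition structure. The product has an O4-H7 distance of 0.99 Å at the path's product end.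

How far has each bond changed? GFN2-xTB gave the bond orders, of Wiberg's kind. I read N7-H7 with a bond order of 0.36 at the saddle and O4-H7 with a bond order of 0.51. At the pyridone's oxygen I read O10-C2 with a bond order of 1.38. Around H1 I read N1-H1 with a bond order of 0.68 and H1-O10 with a bond order of 0.21.

Now the lengths around H1. The reactant has N1-H1 at 1.04 Å at the path's reactant end. The transition state has N1-H1 of length 1.11 Å at the transition state. The guess of 1.17 Å for N1-H1 was 0.06 Å too long. On the oxygen side, the product has H1-O10 at 1.00 Å in the path's last minimum. The transition state has H1-O10 of length 1.46 Å at the saddle. The forecast of 1.42 Å for H1-O10 lay 0.04 Å too short. The potential mimics ωB97M-V/def2-TZVPD. The energy of the saddle point was lowered by three tenths of a kcal/mol, to agree with DFT on similar steps. Zero-point energy is left out of the electronic energies, and a hydrogen moves in this step.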